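At the reactant end of the path stand two partners, the carbene `F[C]F` and the alkene `C=C(C)C(OC)OC`. With labels on the reacting atoms, the step as drawn is `F[C:2]F.COC(OC)[C:9](C)=[CH2:3]>>COC(OC)[C@@:9]1(C)[C:2](F)(F)[CH2:3]1`. As drawn, from left to right, this step is an addition of a singlet carbene to an alkene (cyclopropanation).

In the carbene, C2 is bonded to two fluorine atoms and to nothing else. In the alkene, C3 is the methylene end of the double bond and C9 is its inner carbon. C9 also carries a methyl group and a carbon that holds two methoxy groups, whereas C3 carries hydrogen atoms alone. The two ends of the double bond thus differ in what they bear. Two bonds form, C2-C3 and C2-C9, and both meet at C2. As drawn, C3-C9 drops to a single bond. The product as drawn, `COC(OC)[C@:9]1(C)[CH2:3][C:2]1(F)F`, holds a three-membered ring. Its ring atoms are C2, with the two fluorine atoms; C3, the methylene carbon; and C9, with the methyl group and the carbon that holds the methoxy groups. Counted in neighbours, C2 goes from two in the drawing to four: its fluorine atoms, C3 and C9. C9 goes from three neighbours to four, and C3 also goes from three to four, its two hydrogen atoms included. The two methoxy groups keep their bonds in the drawing.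

Energies are given in electronic energy at B3LYP-D3(BJ)/def2-SVP in the gas phase and a barrier is counted from the complex of the two partners, unless something else is named. The charges are IAO charges and the bond orders are of Wiberg's kind, in the IAO basis. Along the path, the atoms to look at are C2, C3 and C9: at 3% of the stretch of the path in which the bonds change, the electronic energy at B3LYP-D3(BJ)/def2-SVP in the gas phase is 0.6 kcal/mol above the complex of the two partners, with C2-C3 at 2.55 Å (bond order 0.12), C2-C9 at 2.91 Å (0.08). Where on the path does the transition state lie? 37% of the stretch of the path in which the bonds change lies before the transition state. Judged by how far the bond changes have come at the transition state, 36% on average (under 40% early, over 60% late), the transition state is early; the per cent of the stretch says where it lies on the way, which is another measure. How far does C2 stand from C3 and from C9 at the transition state? At 37% of the stretch of the path in which the bonds change, the electronic energy at B3LYP-D3(BJ)/def2-SVP in the gas phase is 3.3 kcal/mol above the complex of the two partners, with C2-C3 at 1.99 Å (bond order 0.44), C2-C9 at 2.59 Å (0.31). How high is the barrier? The calculation gives a 3.3 kcal/mol barrier in electronic energy above the complex of the two partners at B3LYP-D3(BJ)/def2-SVP in the gas phase. Beside it stands a 9.1 kcal/mol barrier in electronic energy above the complex of the two partners at ωB97M-V/def2-TZVP//B3LYP-D3(BJ)/def2-SVP in the gas phase. Along the path the bonds change in one stage.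

Then C2-C3 and C2-C9 come up again: at 74% of the stretch of the path in which the bonds change, the electronic energy at B3LYP-D3(BJ)/def2-SVP in the gas phase is 5.6 kcal/mol below the complex of the two partners, with C2-C3 at 1.50 Å (bond order 0.97), C2-C9 at 2.16 Å (0.63). At 74% of that stretch the path is not yet at its end: the energy there lies 45.1 kcal/mol above the minimum at the product end of the path. The step has a reaction energy that comes to -50.7 kcal/mol in electronic energy between the minima at the two ends of the path at B3LYP-D3(BJ)/def2-SVP in the gas phase.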